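`O=c1o[cH:5][c:1](C(F)(F)F)[cH:8][cH:2]1.Br[C:4]#[CH:9]>>O=C1O[C@@H:5]2[C:1](C(F)(F)F)=[CH:8][C@H:2]1[CH:9]=[C:4]2Br`

`O=c1o[cH:5][c:1](C(F)(F)F)[cH:8][cH:2]1.[CH:9]#[CH:4]>>O=C1O[C@@H:5]2[C:1](C(F)(F)F)=[CH:8][C@H:2]1[CH:9]=[CH:4]2`

Each of the two reactions drawn here, read from left to right, is a Diels-Alder reaction of a 2-pyrone with an alkyne.

The one change between the two structures sits on C4 of the alkyne: the bromo member has a bromine atom there, the hydrogen member a hydrogen atom. The alkyne is thus bromoacetylene in the bromo member and acetylene in the hydrogen member, and C9 carries a hydrogen atom in each. The other partner is the same pyrone in both. It is a six-membered ring lactone, with one ring oxygen and a carbonyl group. Its diene runs from C2 through C8 and C1 to C5; C2 stands next to the carbonyl carbon, C5 next to the ring oxygen, and C1 bears a trifluoromethyl group. In both members two bonds form, C2-C9 and C5-C4, and no bond breaks as drawn. C2-C8 and C1-C5 drop to single bonds, C8-C1 rises to a double bond, and the triple bond C9-C4 becomes a double bond. The changed group thus stands directly on an atom that gains a bond. Each product is a bridged bicyclic lactone: C2 and C5 are the bridgeheads, joined by the lactone unit, the C8-C1 double bond and the C9-C4 double bond.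

The two barriers have one kind of zero: the separated molecules; electronic energy and the gas phase hold for every barrier here; gaps of 1.0 kcal/mol or less are left uncalled; each structure is the one optimised at B3LYP-D3(BJ)/def2-SVP, whatever the level of its energy. For the bromo member the barrier at M06-2X/def2-TZVP is 23.8 kcal/mol, for the hydrogen member it is 22.5 kcal/mol: the hydrogen member has the lower one, by 1.3 kcal/mol. The barriers at ωB97M-V/def2-TZVP are 23.0 kcal/mol for the bromo member and 22.6 kcal/mol for the hydrogen member; at 0.4 kcal/mol apart the two are too close to call. Set against M06-2X/def2-TZVP, ωB97M-V/def2-TZVP moves the bromo member's barrier by -0.8 kcal/mol and the hydrogen member's by +0.1 kcal/mol: the gap (the hydrogen member's barrier less the bromo member's) goes from -1.3 kcal/mol to -0.4 kcal/mol and so moves by 0.9 kcal/mol. Across 533 counted pairs of 315 reactions in this class, barriers move by 0.5 kcal/mol in the median, gaps by 0.3 kcal/mol, each taken without its sign; in eight of ten pairs the gap moves by 0.6 kcal/mol at most; counted over the 319 pairs whose gap is called at M06-2X/def2-TZVP: the same order at ωB97M-V/def2-TZVP in 273, the other order in none, too close to call in 46; this pair is among those counted. As for a further pair of this class, carry the gap over from M06-2X/def2-TZVP to ωB97M-V/def2-TZVP unchanged and allow 0.6 kcal/mol, which covers eight cases of ten; the barriers themselves move somewhat further: 0.5 kcal/mol in the median against 0.3 kcal/mol, less than twice as far; how true either level is lies outside these numbers. Worked on this pair: a move of 0.9 kcal/mol, beyond the 0.6 kcal/mol that eight of ten keep; the order of the two is called at M06-2X/def2-TZVP and too close to call at ωB97M-V/def2-TZVP.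

How often such an estimate holds was counted on some computed cases of the class; for further cases it may hold less often.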